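Both paths start from one structure, `CCO[CH2:4][C:8][O:2]C`. C8 carries two bonds in this drawing, one to C4 and one to O2, with the methoxy group on the oxygen side. C4 carries the ethoxy group, a hydrogen and H4. The two atoms C4 and C8 are bonded neighbours, and both paths change the same bonds: H4 moves from C4 to C8, H4-C8 forms, H4-C4 breaks, and C4-C8 rises to a double bond.

What is left to tell the paths apart? At this stage, only the name. One path, `CCO[CH2:4][C:8][O:2]C>>CCO/[CH:4]=[CH:8]/[O:2]C`, is the E-alkene path. The other, `CCO[CH2:4][C:8][O:2]C>>CCO/[CH:4]=[CH:8]\[O:2]C`, is the Z-alkene path. A drawn product names the end of a path and says nothing of the way there, and a careful reader has to ask three things. Where does H4 stand at each transition state? How high is each barrier? And in what, besides the name, do the two transition states differ?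

One convention comes in before any talk of how far a bond has changed: bond orders are Wiberg bond orders in the IAO basis, at B3LYP-D3(BJ)/def2-SVP.

A hydrogen passing between neighbours is described by its distance to each of them, and these two lengths have to be known for each path. On the E-alkene path, the optimised saddle point has 1.34 Å for H4-C8 and 1.34 Å for H4-C4 at the E-alkene transition state. Asking the same of the Z-alkene path brings 1.38 Å for H4-C8 and 1.32 Å for H4-C4 at the Z-alkene transition state. Where on its path does each saddle point stand? In the calculation, the transition state is central in both paths.

Lengths give no height, and a height needs its convention: what follows is electronic energy at ωB97M-V/def2-TZVP on geometries from B3LYP-D3(BJ)/def2-SVP in the gas phase, with each barrier counted from the reactant at its lowest located minimum, wherever nothing else is named.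

What barrier does each path have? As computed, going from the Z-alkene path to the E-alkene path raises the barrier in electronic energy above the reactant at its lowest located minimum at ωB97M-V/def2-TZVP//B3LYP-D3(BJ)/def2-SVP in the gas phase by 1.6 kcal/mol, from 15.9 kcal/mol to 17.5 kcal/mol. For the fork as drawn, the Z-alkene path is favoured over the E-alkene path, of the paths computed.

And the products? Here the reaction energy in electronic energy between the reactant and the product, each at its lowest located minimum at ωB97M-V/def2-TZVP//B3LYP-D3(BJ)/def2-SVP in the gas phase on the E-alkene path, -47.3 kcal/mol, is lower than that on the Z-alkene path, -46.2 kcal/mol.

A gap between two barriers invites a look back at the two saddle points, one question at a time. What of the bond that forms? The optimised structures show that H4-C8 at the Z-alkene transition state, 1.38 Å, is longer than that bond at the E-alkene transition state, 1.34 Å. How do the two distances to H4 stand within each structure? On the Z-alkene path, H4-C4 at the Z-alkene transition state, 1.32 Å, is shorter than H4-C8, 1.38 Å. On the E-alkene path, H4-C4 and H4-C8 are about equally far along at the E-alkene transition state.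

Three measures remain to be set side by side, and here the two paths are about the same in the H4-C4 distance, the mean share of their change in bond order that the two forming and breaking bonds have made and the synchronicity, all at the transition state.

One check is left: how far does the gap hang on the level of theory? The calculation reports that the barrier in electronic energy above the reactant at its lowest located minimum at B3LYP-D3(BJ)/def2-SVP in the gas phase on the Z-alkene path, 14.9 kcal/mol, is lower than that on the E-alkene path, 17.3 kcal/mol.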